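What has to be made and what has to be broken in `C[c:5]1[n:1][n:7][cH:6][n:4][n:11]1.C[Si](C)(C)C[C:3]#[CH:8]>>C[Si](C)(C)C[C:3]1=[CH:8][C@@H:6]2[N:7]=[N:1][C@@:5]1(C)[N:11]=[N:4]2`? Two bonds form, C5-C3 and C6-C8, and no bond is drawn as breaking. Before any number, what can be read without one?

The ring of `C[c:5]1[n:1][n:7][cH:6][n:4][n:11]1` has six atoms, C5, N1, N7, C6, N4 and N11 in that order around it. C5 carries a methyl group and C6 a hydrogen. The other reactant, `[CH:8]#[C:3]C[Si](C)(C)C`, has its triple bond between C3 and C8, with the varied group on C3 and a hydrogen on C8. What does the drawn product look like? `C[Si](C)(C)C[C:3]1=[CH:8][C@H:6]2[N:4]=[N:11][C@:5]1(C)[N:1]=[N:7]2` joins C5 and C6 through three bridges of two atoms each: N1 and N7, N11 and N4, C3 and C8. C3-C8 drops to a double bond. N1-N7 and N11-N4 stand as double bonds in that product, and C5-N1, C5-N11, N4-C6 and N7-C6 stand as single bonds.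

What differs between the members? From one to the next, only the group on C3 changes. C3 is the alkyne carbon that ends up bonded to C5, the ring carbon with the methyl group. The (trimethylsilyl)methyl member has a methylene carbon on C3, with the silicon on that carbon. The other three start from `[CH:8]#[C:3]C(C)(C)C` for the tert-butyl member, `[CH:8]#[C:3]C(C)C` for the isopropyl member and `[CH:8]#[C:3][Si](C)(C)C` for the trimethylsilyl member. Sorted by the atom bonded to C3, three members place a carbon there and the trimethylsilyl member places silicon. Sorted by what that atom carries, the tert-butyl and trimethylsilyl members have three methyl groups on it, the isopropyl member two methyl groups and a hydrogen, and the (trimethylsilyl)methyl member a trimethylsilyl group and two hydrogens.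

Drawings stop there, and the next thing to know is the height of the climb. Every energy needs its terms fixed. The setting, unless another is named: electronic energy, ωB97M-V/def2-TZVP//B3LYP-D3(BJ)/def2-SVP, the gas phase, with a barrier measured from the separated molecules.

How high is the barrier in each member? The calculation places the four in rising order of the barrier in electronic energy above the separated molecules at ωB97M-V/def2-TZVP//B3LYP-D3(BJ)/def2-SVP in the gas phase: the (trimethylsilyl)methyl member, 18.7 kcal/mol, and the isopropyl member, 18.8 kcal/mol, and the trimethylsilyl member, 19.5 kcal/mol, about the same; the tert-butyl member, 24.1 kcal/mol. Across the series the computed values cover a range of 5.4 kcal/mol between the lowest and the highest value of the barrier in electronic energy above the separated molecules at ωB97M-V/def2-TZVP//B3LYP-D3(BJ)/def2-SVP in the gas phase in the series.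

Which other quantity changes from member to member along with the barrier? One at a time, and the reaction energy comes up for inspection before anything else. Computed, the members stand in rising order of the reaction energy in electronic energy between the separate, relaxed molecules of the two sides at ωB97M-V/def2-TZVP//B3LYP-D3(BJ)/def2-SVP in the gas phase: the (trimethylsilyl)methyl member, -38.8 kcal/mol, and the isopropyl member, -38.8 kcal/mol, about the same; the tert-butyl member, -35.4 kcal/mol; the trimethylsilyl member, -33.6 kcal/mol.

A careful reader also asks for the structures at the saddle point. What is the distance across each new bond there? The optimised structures line the members up in rising order of the length of C5-C3 at the transition state: the trimethylsilyl member, 2.32 Å; the isopropyl member, 2.37 Å, and the (trimethylsilyl)methyl member, 2.40 Å, about the same; the tert-butyl member, 2.54 Å. The same question at the other new bond brings in rising order of the length of C6-C8 at the transition state: the tert-butyl member, 1.99 Å; the (trimethylsilyl)methyl member, 2.05 Å, and the isopropyl member, 2.06 Å, about the same; the trimethylsilyl member, 2.10 Å.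

A distance is one measure, and a second one needs defining. Bond orders are Wiberg bond orders in the IAO basis, at B3LYP-D3(BJ)/def2-SVP. Where does the tert-butyl member stand on this measure? C5-C3 has made 22% of its change in bond order at the transition state of the tert-butyl member, and C6-C8 has made 40% of its change in bond order. Set side by side, C6-C8 is further along than C5-C3 at the transition state of the tert-butyl member.

What of the member with silicon on C3? C5-C3 has made 27% of its change in bond order at the transition state of the trimethylsilyl member, and C6-C8 has made 34% of its change in bond order. The two members with a carbon on C3 that remain have to be checked as well. C5-C3 has made 25% of its change in bond order at the transition state of the isopropyl member, and C6-C8 has made 36% of its change in bond order. C5-C3 has made 24% of its change in bond order at the transition state of the (trimethylsilyl)methyl member, and C6-C8 has made 37% of its change in bond order.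

One question is left: where on the path between reactants and product does the saddle point lie? The transition state is early in all four members.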